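`C[C:3](=[CH2:4])[N-:8][N+:6]#[C:5]CC#N`

The reactant carries a methyl group on C3, and C4 is the methylene end doubly bonded to that same carbon. C3 is also joined to N8, which bears the formal negative charge. N8 is bonded to N6, which bears the formal positive charge and a triple bond to C5, and C5 in turn carries a cyanomethyl group. The step as drawn is `C[C:3](=[CH2:4])[N-:8][N+:6]#[C:5]CC#N>>C[C:3]1=[N:8][N:6]=[C:5](CC#N)[CH2:4]1`. The step drawn here, read from left to right, is a 1,5-electrocyclisation of an N-vinyl nitrile imine.

Reading across the arrow, one bond forms, C5-C4, and it joins the two ends of the chain C4, C3, N8, N6, C5. N8-C3 rises to a double bond and C3-C4 drops to a single bond. The triple bond C5-N6 appears as a double bond in the product, where the formal charges are gone. The methyl and cyanomethyl groups stay in their places on both sides.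

How high is the barrier to this closure? Which number deserves that name, given that one saddle point can be counted from more than one zero? And how far does the figure move with method and medium?

Throughout this discussion, read every energy as electronic energy at ωB97M-V/def2-TZVP on geometries from B3LYP-D3(BJ)/def2-SVP in the gas phase unless the sentence names something else, and every barrier as measured from the reactant at its lowest located minimum. On that footing, the closure has a 13.4 kcal/mol barrier in electronic energy above the reactant at its lowest located minimum at ωB97M-V/def2-TZVP//B3LYP-D3(BJ)/def2-SVP in the gas phase.

The minimum at the end of the path offers a second starting point. The same saddle point also carries a 13.2 kcal/mol barrier in electronic energy above the minimum at the reactant end of the path at ωB97M-V/def2-TZVP//B3LYP-D3(BJ)/def2-SVP in the gas phase.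

What becomes of the figure when the structures stay fixed and the method changes? The barrier in electronic energy above the reactant at its lowest located minimum in the gas phase, always with the saddle point and the minima on both sides as optimised at B3LYP-D3(BJ)/def2-SVP, comes to 17.4 kcal/mol at B3LYP-D3(BJ)/def2-SVP, 16.1 kcal/mol at M06-2X/6-311+G(d,p), 17.3 kcal/mol at M06-2X/def2-TZVP, 15.7 kcal/mol at PBE0-D3(BJ)/def2-TZVP and 13.4 kcal/mol at ωB97M-V/def2-TZVP. Three shifts can then be read against the method that supplied the structures. To begin, in electronic energy in the gas phase, the change from B3LYP-D3(BJ)/def2-SVP to M06-2X/6-311+G(d,p)//B3LYP-D3(BJ)/def2-SVP lowers the barrier, counted from the reactant at its lowest located minimum, by 1.3 kcal/mol. Next, in electronic energy in the gas phase, the change from B3LYP-D3(BJ)/def2-SVP to M06-2X/def2-TZVP//B3LYP-D3(BJ)/def2-SVP moves the barrier, counted from the reactant at its lowest located minimum, by 0.1 kcal/mol, which counts as about the same. For the third comparison, in electronic energy in the gas phase, the change from B3LYP-D3(BJ)/def2-SVP to PBE0-D3(BJ)/def2-TZVP//B3LYP-D3(BJ)/def2-SVP lowers the barrier, counted from the reactant at its lowest located minimum, by 1.7 kcal/mol.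

The medium comes into the comparison through two continuum models for each of two solvents. With the one model, at B3LYP-D3(BJ)/def2-SVP, in electronic energy, a conductor-like polarizable continuum model of acetonitrile in place of the gas phase lowers the barrier, counted from the reactant at its lowest located minimum, by 1.2 kcal/mol. With the second model of that solvent, at B3LYP-D3(BJ)/def2-SVP, in electronic energy, the SMD (solvation model based on density) continuum model of acetonitrile in place of the gas phase lowers the barrier, counted from the reactant at its lowest located minimum, by 1.1 kcal/mol. Turning to the other solvent, at B3LYP-D3(BJ)/def2-SVP, in electronic energy, a conductor-like polarizable continuum model of toluene in place of the gas phase moves the barrier, counted from the reactant at its lowest located minimum, by 0.6 kcal/mol, which counts as about the same. Its second model completes the set: at B3LYP-D3(BJ)/def2-SVP, in electronic energy, the SMD (solvation model based on density) continuum model of toluene in place of the gas phase moves the barrier, counted from the reactant at its lowest located minimum, by 0.0 kcal/mol, which counts as about the same.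

Where does the step lead? The product `CC1=NN=C(CC#N)C1` is a five-membered ring with two adjacent nitrogen atoms. The closure has a reaction energy of -55.3 kcal/mol in electronic energy between the minima at the two ends of the path at ωB97M-V/def2-TZVP//B3LYP-D3(BJ)/def2-SVP in the gas phase. It also has a reaction energy of -43.5 kcal/mol in electronic energy between the minima at the two ends of the path at B3LYP-D3(BJ)/def2-SVP in the gas phase.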